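`FC=[C:3]=[O:5].CC(C)[C:2](C)=[C:4]=O`

C2-C3 forms, C4-O5 forms, C2-C4 drops to a single bond and C3-O5 drops to a single bond: those four changes are the whole reaction, `FC=[C:3]=[O:5].CC(C)[C:2](C)=[C:4]=O>>CC(C)[C@@:2]1(C)/[C:3](=C/F)[O:5][C:4]1=O`. No atom is lost along the way.

Now, who carries what. One molecule is fluoroketene, `O=C=CF`, labelled as `FC=[C:3]=[O:5]`. Its central ketene carbon is C3, double-bonded to O5 on one side and to an unlabelled carbon on the other. That unlabelled carbon carries the fluorine and one hydrogen, so the fluorine sits one atom away from C3.

The other molecule is isopropyl(methyl)ketene, `CC(=C=O)C(C)C`, labelled as `CC(C)[C:2](C)=[C:4]=O`. Here C4 is the central ketene carbon, double-bonded to C2 and to an unlabelled oxygen. C2 is the substituted end: it bears a methyl group and an isopropyl group, and no hydrogen.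

The product is `CC(C)[C@:2]1(C)[C:4](=O)[O:5]/[C:3]1=C\F`. It contains a four-membered ring made of three carbons and one oxygen. Going round that ring: C2, C3, O5, C4, and back to C2.

Where everything ends up: C2 keeps its methyl and isopropyl groups and is now a ring carbon with four different neighbours, a stereocentre with its configuration as drawn. C4 keeps its unlabelled oxygen as a carbonyl group, and O5 is the ring oxygen attached to it, so this end of the ring is a cyclic ester. C3 keeps its double bond to the unlabelled carbon, which stands outside the ring and still carries the fluorine and the hydrogen.

A card of this reaction's class is counted over 30 reactions that we have computed ourselves, each with a path that joins its two ends; each is, as drawn, a [2+2] cycloaddition of two ketenes to a 4-alkylidene beta-lactone (the diketene type); all of them pair ketene or a monosubstituted ketene with a disubstituted ketene, and have 11 to 14 non-hydrogen atoms in all. At ωB97M-V/def2-TZVP//B3LYP-D3(BJ)/def2-SVP in the gas phase, all energies are electronic; a barrier counts from the separated molecules. From 10.9 kcal/mol to 21.1 kcal/mol run the middle eight tenths of the card's barriers; the median of all is 16.6 kcal/mol. As an estimate for a member left out, the median of the others has a mean absolute error of 3.7 kcal/mol; for 33% of the members it lies within two kcal/mol. Made without this reaction, the estimate is 16.7 kcal/mol. Its calculated barrier is 6.9 kcal/mol. Against the card's middle eight tenths this barrier lies under the span's lower end. The estimate is 9.8 kcal/mol too high; this miss is larger than the card's mean error, 3.7 kcal/mol. At the saddle point, for C2-C3 the card's middle eight tenths run from 1.65 Å to 2.11 Å, the card's estimate is 1.91 Å, the calculated length 1.64 Å; for C4-O5 the card's middle eight tenths run from 2.09 Å to 2.48 Å, the card's estimate is 2.35 Å, the calculated length 2.46 Å. As judged by how far its bonds have changed, the saddle point is central.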